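`C/[N+:5]([CH2-:1])=[CH:6]\[C:4](C)=O.c1cncc([C:7]#[CH:2])c1`

The bonds to be made are C6-C7 and C1-C2 in `C/[N+:5]([CH2-:1])=[CH:6]\[C:4](C)=O.c1cncc([C:7]#[CH:2])c1>>C[N:5]1[CH2:1][CH:2]=[C:7](c2cccnc2)[C@@H:6]1[C:4](C)=O`. As drawn, from left to right, this step is a 1,3-dipolar cycloaddition of an azomethine ylide to an alkyne.

The ylide on the left is a chain of three atoms: C1, N5 and C6. C1 is a methylene end with a formal negative charge, and N5 carries a formal positive charge and a methyl group. This nitrogen is doubly bonded to C6. An acetyl group stands on C6 through its carbonyl carbon, C4, and C6 also has one hydrogen. The alkyne on the right is a pyridine ring with an ethynyl group meta to the ring nitrogen. C7 is the alkyne carbon attached to the ring, and C2 is the terminal carbon with its one hydrogen.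

The product side holds one neutral molecule, with both formal charges gone. C6-C7 is a new bond, joining the carbon with the acetyl group to the alkyne carbon with the pyridine ring. C1-C2 is the other new bond, joining the methylene end to the terminal alkyne carbon. A five-membered ring of N5, C1, C2, C7 and C6 closes. No link between two atoms is cut. C7-C2, a triple bond in the alkyne, stands as a double bond in the ring, and the ylide's carbon-nitrogen double bond stands as a single bond. C6 is a stereocentre in the product, drawn with one configuration.

The two reaction energies told here are taken between the separate, relaxed molecules of the two sides, as the product side's energy less the reactant side's; the geometries, the harmonic frequencies and the energies all come from one level, B3LYP-D3(BJ)/def2-SVP in the gas phase; the class is one in which two molecules become one; 298.15 K, every species an ideal gas at 1 atm. The correction of this step is +16.4 kcal/mol: its reaction energy is -72.4 kcal/mol in electronic energy and -56.0 kcal/mol in free energy. Two molecules end as one, so free motion has turned into vibration: the entropy term alone comes to +13.2 kcal/mol; beside the entropy term stands +3.2 kcal/mol of zero-point energy and thermal enthalpy. Taking every class together, over 22,021 computed steps in which two molecules become one, none larger than 28 non-hydrogen atoms, the corrections centre on a median of +18.1 kcal/mol, with four in five between +16.1 kcal/mol and +19.7 kcal/mol; where no class is known, add 18.1 kcal/mol to the electronic reaction energy and keep a margin of 2.0 kcal/mol. The margin is too narrow for some kinds of joining, though, whose correction is only about 15 kcal/mol. Narrowed to this class (482 counted steps) the median correction is +17.9 kcal/mol and four in five fall between +16.3 kcal/mol and +19.5 kcal/mol; the step told here stands inside that range. The reaction energy in free energy of a further step of this class is estimated by its electronic reaction energy plus 17.9 kcal/mol, the margin being 1.6 kcal/mol, that range's farthest reach from its median; the margins told here describe the correction's spread, not the reaction energy's accuracy. On this step the coarser rule gives -54.3 kcal/mol against -56.0 kcal/mol computed: 1.7 kcal/mol apart, inside the coarser rule's margin of 2.0 kcal/mol. With the class known, -72.4 kcal/mol plus 17.9 kcal/mol comes to -54.5 kcal/mol, which leaves 1.5 kcal/mol to the computed -56.0 kcal/mol, inside the class's margin of 1.6 kcal/mol; the nearer estimate is the class's.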